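In `[H]/N=[C:4](\N)[CH2:8]/[CH:5]=[N+:9](/N)[N-:1]C` the methylene carbon C8 lies between two unsaturated carbons. On one side it is bonded to C4, the carbon of an amidine group that carries an imine nitrogen and an amino group. On the other side it is bonded to C5, which is drawn with a double bond to N9. N9 bears a formal positive charge and an amino group, and its neighbour N1 bears a formal negative charge and a methyl group.

Which bonds must change to reach `[H]/N=[C:4](\N)[N:1](C)[N:9](N)[CH:5]=[CH2:8]`? The amidine carbon leaves one end of the chain and arrives at the other end. C4-C8 breaks, and N1-C4 forms. C5-C8 rises to a double bond and C5-N9 drops to a single bond, so the product ends in a vinyl group on N9, and both formal charges are gone.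

Where do the structures for the energies come from? The saddle point and the minima on both sides of it were optimised at B3LYP-D3(BJ)/def2-SVP in the gas phase. Every other level enters as a single point on those structures.

How high is the climb for moving the amidine carbon from C8 to N1? A convention comes ahead of the answer: energies are given in electronic energy at B3LYP-D3(BJ)/def2-SVP in the gas phase, unless something else is named, and a barrier is counted from the minimum at the reactant end of the path. The geometry's own level yields a barrier of 38.5 kcal/mol in electronic energy above the minimum at the reactant end of the path at B3LYP-D3(BJ)/def2-SVP in the gas phase. Where does the step end in energy? Between the two ends the same level finds a reaction energy of -20.2 kcal/mol in electronic energy between the minima at the two ends of the path at B3LYP-D3(BJ)/def2-SVP in the gas phase.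

What remains when the dispersion term is left out and the basis set is kept? That single point comes to a barrier of 39.7 kcal/mol in electronic energy above the minimum at the reactant end of the path at B3LYP/def2-SVP//B3LYP-D3(BJ)/def2-SVP in the gas phase. Stated as a shift, at B3LYP-D3(BJ)/def2-SVP, in electronic energy, the D3(BJ) dispersion term lowers the barrier, counted from the minimum at the reactant end of the path, by 1.1 kcal/mol. For the step as a whole this level has a reaction energy of -20.0 kcal/mol in electronic energy between the minima at the two ends of the path at B3LYP/def2-SVP//B3LYP-D3(BJ)/def2-SVP in the gas phase.

What does the next level, with its triple-zeta basis set, make of the same saddle point? Its single points lead to a barrier of 37.8 kcal/mol in electronic energy above the minimum at the reactant end of the path at M06-2X/def2-TZVP//B3LYP-D3(BJ)/def2-SVP in the gas phase, beside a reaction energy of -22.4 kcal/mol in electronic energy between the minima at the two ends of the path at M06-2X/def2-TZVP//B3LYP-D3(BJ)/def2-SVP in the gas phase. Held beside the starting value, set against B3LYP-D3(BJ)/def2-SVP, M06-2X/def2-TZVP//B3LYP-D3(BJ)/def2-SVP moves the barrier, counted from the minimum at the reactant end of the path, by 0.7 kcal/mol, which counts as about the same, both in electronic energy in the gas phase.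

And the remaining level? Here the computed values are a barrier of 37.0 kcal/mol in electronic energy above the minimum at the reactant end of the path at ωB97M-V/def2-TZVP//B3LYP-D3(BJ)/def2-SVP in the gas phase and a reaction energy of -22.4 kcal/mol in electronic energy between the minima at the two ends of the path at ωB97M-V/def2-TZVP//B3LYP-D3(BJ)/def2-SVP in the gas phase. As for the shift, set against B3LYP-D3(BJ)/def2-SVP, ωB97M-V/def2-TZVP//B3LYP-D3(BJ)/def2-SVP lowers the barrier, counted from the minimum at the reactant end of the path, by 1.6 kcal/mol, both in electronic energy in the gas phase.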